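Begin with the ring of atoms in which the bonds change, and read it off the reaction as drawn: `CC[N+:7](=[CH2:9])[O-:4].C/[N:3]=[CH:2]/CC(F)F>>CC[N:7]1[CH2:9][N:3](C)[C@@H:2](CC(F)F)[O:4]1`. As drawn, from left to right, this step is a 1,3-dipolar cycloaddition of a nitrone to an imine. Which atoms make up that ring at the saddle point? Five reacting atoms: C9, N7 and O4 of the nitrone, C2 and N3 of the imine. What do you see in the nitrone? N7 carries the ethyl group and the formal positive charge, is double-bonded to the methylene carbon C9, and holds O4, which carries the formal negative charge. And in the imine? N3 carries a methyl group and is double-bonded to C2, and C2 carries one hydrogen and a difluoroethyl group. Which bonds change? Two bonds form: C9-N3 joins the methylene end of the nitrone to the imine nitrogen, and O4-C2 joins the nitrone oxygen to the imine carbon. C9-N7 drops to a single bond, and N3-C2 drops to a single bond. What is new in the product? You now have a neutral ring of five atoms, in which C9 bears two nitrogens, N3 bears three carbons, and C2, bonded to O4 and N3, is a stereocentre. One level throughout, B3LYP-D3(BJ)/def2-SVP, geometries and harmonic frequencies included; 298.15 K, ideal gases at 1 atm each; in this class two molecules meet at the saddle point; each barrier is taken from the separated molecules. Three terms lead from the electronic barrier to the free energy of activation: zero-point energy, thermal enthalpy, and minus the temperature times the entropy, each as a change. This step has an electronic barrier of 2.8 kcal/mol; in free energy it stands at 18.4 kcal/mol: a correction of +15.6 kcal/mol. The entropy term alone comes to +14.5 kcal/mol: at the saddle point two molecules move as one unit, and free motion has turned into vibration. Four in five of 64 counted steps of the class show a correction from +14.4 kcal/mol to +15.8 kcal/mol, median +15.0 kcal/mol; this step's correction lies inside that range. To estimate a further step of this class, add 15.0 kcal/mol to its electronic barrier and expect to be within 0.8 kcal/mol, as for at least four in five counted steps. Here: 17.8 kcal/mol by the sum, 18.4 kcal/mol by the calculation: 0.6 kcal/mol apart, inside the margin.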